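Begin at the reactant end of the path, before any bond has started to change. What do you have on the board? The step as drawn is `CCC(=O)C[CH2:5][N+:6]#[C-:7]>>CCC(=O)C[CH2:5][C:7]#[N:6]`. The step drawn here, read from left to right, is a rearrangement of an isocyanide to a nitrile.

Take the left-hand structure and walk along it from the ethyl end. You meet an ethyl group, and that group is attached to the carbon of a ketone carbonyl. On the other side of the carbonyl stands an unlabelled methylene group, and that group is joined to C5, a second methylene. So you are looking at an open-chain ketone, and the carbonyl carbon stands two bonds away from C5.

What does C5 carry? Two hydrogens, the unlabelled methylene group and N6. You find no branch on it and no ring anywhere in the molecule. Now look at N6. It bears a formal positive charge, it is bonded to C5, and it is triply bonded to C7. And C7? It is the terminal atom of the chain, it bears a formal negative charge, and N6 is its one neighbour.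

Now turn to the right-hand structure. The ketone part reads as it did on the left: ethyl group, carbonyl, unlabelled methylene, then C5. What has changed is the atom attached to C5, which is now carbon and used to be nitrogen. C5 is joined to C7, C7 is triply bonded to N6, and N6 ends the chain. Neither atom bears a formal charge on this side of the arrow.

Which bonds change? Two of them. C5-C7 forms. C5-N6 breaks. The carbon-nitrogen triple bond stands on both sides of the arrow, and so does the carbonyl group. You can therefore put your finger on one methylene carbon, C5, and see it exchange one partner for the other within a single pair of atoms. Every other atom of the chain keeps its neighbours as drawn.

Counted from the minimum at the reactant end of the path, the energies are electronic, at B3LYP-D3(BJ)/def2-SVP in the gas phase; how far a bond has come is measured by the share made of its change in Wiberg bond order from end to end of the path. 43.7 kcal/mol is the barrier, -20.3 kcal/mol the reaction energy. The saddle point has C5-C7 at 1.80 Å (bond order 0.55) and C5-N6 at 1.85 Å (bond order 0.45). There the two forming and breaking bonds have come 53% of their way on the mean; in its class, 195 steps computed alike, the median is 61% and eight of ten lie between 53% and 62%: this step lies at the lower edge of that span, within a point of its end. Beside two other classes computed alike, from the most downhill on, each with its median reaction energy and the median of how far the bonds have come at its saddle points: 1,461 steps of the kind a 1,3-dipolar cycloaddition of a nitrile oxide to an alkene: -34.6 kcal/mol, 26%; this step's own class, 195 steps: -19.3 kcal/mol, 61%; 73 steps of the kind a 1,5-shift of an acyl group between the two oxygens of an enol ester of a 1,3-dicarbonyl compound: +0.3 kcal/mol, 50%. On a next step of this step's class allow for 8 points to either side of the class's median: eight of ten or more of its steps lie within that. At the more reliable ωB97M-V/def2-TZVP the median reaction energy for the 1,3-dipolar cycloaddition of a nitrile oxide to an alkene would be about -45 kcal/mol in place of -34.6 kcal/mol.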